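Look at the board with me before we say a word about energies: `[H]/[N:5]=[CH:8]/OC.C[CH2:4][CH2:1][OH:2]>>[O:2]=[CH2:1].CO[CH:8]([NH2:5])[CH2:4]C`. What strikes you on seeing these structures? The forecaster pictured a concerted group transfer through a cyclic array of six atoms. It reasoned that the step should resemble an ene reaction in which a carbon-carbon bond migrates.

Let us fix the names. Partner A is `C[CH2:4][CH2:1][OH:2]`, which bears C1, O2, C4 and H2, and partner B is `[H]/[N:5]=[CH:8]/OC`, which bears N5 and C8. Follow the chain of partner A: C4 carries a methyl group and is joined to C1, C1 is joined to O2, and O2 carries H2. In partner B, C8 carries a methoxy group and a double bond to N5, and N5 carries a hydrogen of its own. Which bonds must change? Two bonds form, C4-C8 and H2-N5, and two break, C1-C4 and O2-H2. C1-O2 rises to a double bond, and C8-N5 drops to a single bond. Count the reacting atoms round the ring: O2, C1, C4, C8, N5, H2, six in all.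

What should such a step cost? The forecaster argued that moving an alkyl carbon through a ring like this should be intrinsically costly. It reasoned that C4 would be partly bonded to C1 and C8 at once, with poor overlap compared with a hydrogen transfer. It argued that the developing carbonyl should only partly make up for the lost carbon-carbon bond. The forecaster judged that the methoxy group on C8 would make that carbon a weaker acceptor and add to the cost. The forecaster concluded that the barrier should carry all of these costs.

And the hydrogen? The forecaster assumed that N5 would be a reasonably good proton acceptor, so the hydrogen transfer should be no bottleneck. It pictured H2 roughly midway between O2 and N5, somewhat closer to N5. How should the saddle point look? The forecaster expected the step to be roughly thermoneutral to mildly endothermic, so the transition state should lie around the middle. It expected the cleavage of C1-C4 to be clearly under way there, with that bond strongly stretched.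

Now open the calculation, and begin with geometry. The saddle point carries a single imaginary frequency of 574i cm-1. Of the stretching of the four forming and breaking bonds in the imaginary mode, O2-H2 makes up 51%. Take the chain bond that breaks: the path has a C1-C4 distance of 1.53 Å at the reactant end of the path and a C1-C4 distance of 2.20 Å at the transition state. The forecast of 2.10 Å for C1-C4 came out 0.10 Å too short, which counts as a hit. Across the ring, the new carbon-carbon contact has a C4-C8 distance of 1.54 Å at the product end of the path and a C4-C8 distance of 2.41 Å at the transition state.

Where is H2? On the oxygen side the optimised structures have an O2-H2 distance of 0.98 Å at the reactant end of the path and an O2-H2 distance of 1.49 Å at the transition state. The nitrogen side has an H2-N5 distance of 1.02 Å at the product end of the path and an H2-N5 distance of 1.09 Å at the transition state. The forecast of 1.30 Å for H2-N5 came out 0.21 Å too long.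

How high is the climb? What follows is electronic energy at ωB97M-V/def2-TZVP on geometries from B3LYP-D3(BJ)/def2-SVP in the gas phase wherever nothing else is named, with each barrier counted from the separated molecules. On the geometries optimised at B3LYP-D3(BJ)/def2-SVP, the saddle point's and those of the minima on both sides, the barrier in electronic energy above the separated molecules in the gas phase comes to 60.4 kcal/mol at B3LYP-D3(BJ)/def2-SVP, 71.1 kcal/mol at M06-2X/def2-TZVP and 71.5 kcal/mol at ωB97M-V/def2-TZVP. The blind forecast of 58.0 kcal/mol for the barrier in electronic energy above the separated molecules at ωB97M-V/def2-TZVP//B3LYP-D3(BJ)/def2-SVP in the gas phase came out 13.5 kcal/mol too low.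

What does each partner pay at the saddle point? The 122.6 kcal/mol of electronic energy to distort partner A, the 14.7 kcal/mol of electronic energy to distort partner B and the electronic interaction energy of -76.9 kcal/mol between them add up to the barrier of 60.4 kcal/mol in electronic energy above the separated molecules at B3LYP-D3(BJ)/def2-SVP in the gas phase. The electronic distortion energy of partner A at B3LYP-D3(BJ)/def2-SVP in the gas phase, 122.6 kcal/mol, is larger than that of partner B, 14.7 kcal/mol. Which pair of frontier orbitals stands closer? The gap from the HOMO of partner B to the LUMO of partner A at B3LYP-D3(BJ)/def2-SVP, 8.5 eV, is larger than the gap from the HOMO of partner A to the LUMO of partner B at B3LYP-D3(BJ)/def2-SVP, 7.7 eV. And the two ends of the step? They are separated by a reaction energy of 6.8 kcal/mol in electronic energy between the separate, relaxed molecules of the two sides at ωB97M-V/def2-TZVP//B3LYP-D3(BJ)/def2-SVP in the gas phase.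

How far has each bond come? By bond order is meant the Wiberg bond order in the IAO basis, at B3LYP-D3(BJ)/def2-SVP. On the forming side you find C4-C8 with a bond order of 0.29 at the transition state and H2-N5 with a bond order of 0.68. On the breaking side you find C1-C4 with a bond order of 0.44 and O2-H2 with a bond order of 0.21. Now read these as progress. O2-H2 has covered 76% of the way to its product bond order, and H2-N5 has covered 73% of the way to its product bond order. For the carbon skeleton, C1-C4 has covered 56% of the way to its product bond order, and C4-C8 has covered 30% of the way to its product bond order. Along the path O2-H2 and H2-N5 change together, and along the path C4-C8 lags behind H2-N5. Along the path the bonds change in one stage. The four forming and breaking bonds have made 59% of their change in bond order on average at the transition state. As to the look of the saddle point, the blind forecast that the transition state would be central holds: this is a central transition state.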